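`FC(F)(F)O[c:4]1ccc[c:8]([O:2][CH2:9][CH:1]=[CH2:6])[cH:11]1>>FC(F)(F)O[C:4]1=CC=C[C:8](=[O:2])[C@H:11]1[CH2:6][CH:1]=[CH2:9]`

`c1c[cH:4][c:10](C2CC2)[cH:11][c:8]1[O:2][CH2:9][CH:1]=[CH2:6]>>C1=C[CH:4]=[C:10](C2CC2)[C@@H:11]([CH2:6][CH:1]=[CH2:9])[C:8]1=[O:2]`

The two reactions shown share their class: either one, taken from left to right as drawn, is a Claisen-type [3,3]-sigmatropic rearrangement of an allyl vinyl or allyl aryl ether, sulfide or amine.

Same in both reactions: the left-hand side is an allyl aryl ether. Its benzene ring has O2 on C8, and O2 carries the allyl chain C9, C1, C6, with the double bond between C1 and C6. C11 is the ring CH beside C8. The right-hand side is a six-membered ring ketone with O2 as the carbonyl oxygen on C8. Here C11 is a ring carbon with one hydrogen and an allyl chain attached through C6, and that chain has its double bond between C9 and C1. C11-C6 is the new bond, and O2-C9 breaks. In both reactions, C8-O2 and C9-C1 each rise to a double bond, while C1-C6 and C11-C8 each drop to a single bond.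

The changed group sits on the ring carbon bonded to C11 on the side away from C8. In the trifluoromethoxy member that carbon is C4, which carries the trifluoromethoxy group through its oxygen, and C4-C11 drops to a single bond. In the cyclopropyl member that carbon is C10, which carries the cyclopropyl group. There C10-C11 drops to a single bond and C4-C10 rises to a double bond, C4 being a ring CH. On both sides of each reaction, the group is on an atom whose ring bonds change, directly bonded to C11, the atom that takes the new bond.

Neither kind of energy has structures of its own: structures and harmonic frequencies are those of B3LYP-D3(BJ)/def2-SVP; a difference of 1.0 kcal/mol or less is too close to call; above that, the lower reaction energy is the more negative or less positive one; only the kind of energy changes; level and medium stay B3LYP-D3(BJ)/def2-SVP and the gas phase; a reaction energy is, for both members, the difference between the reactant and the product, each at its lowest located minimum, left-hand side subtracted from right-hand side; free energy is meant at 298.15 K, with each molecule as an ideal gas at 1 atm.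

The trifluoromethoxy member has a reaction energy of 8.3 kcal/mol in electronic energy, the cyclopropyl member one of 10.4 kcal/mol; the trifluoromethoxy member's reaction energy is the lower of the two, by 2.1 kcal/mol.

The trifluoromethoxy member's reaction energy in free energy amounts to 9.3 kcal/mol, the cyclopropyl member's to 9.7 kcal/mol: a difference of 0.4 kcal/mol, too close to call.

On paper, the cyclopropyl member's reaction forwards and the trifluoromethoxy member's backwards add up to an exchange, whose energy is the cyclopropyl member's reaction energy less the trifluoromethoxy member's.

The trifluoromethoxy member's reaction energy shifts by +1.0 kcal/mol between electronic energy and free energy; the cyclopropyl member's shifts by -0.7 kcal/mol; that takes the difference from +2.1 kcal/mol to +0.4 kcal/mol: a change of 1.7 kcal/mol.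

In this class, where 1,477 pairs of 1,515 reactions are counted, signs aside, the median is 0.7 kcal/mol for a reaction energy's shift and 0.6 kcal/mol for a difference's change, and 1.2 kcal/mol bounds the change in eight pairs out of ten; 1,083 pairs can be ranked in electronic energy, and in free energy the ranking is unchanged in 939, reversed in none and lost, as too close, in 144; that count includes this pair.

Looking ahead to the next pair of this class, take the difference as it stands in electronic energy and use that value in free energy: eight pairs out of ten stay within 1.2 kcal/mol; in 939 of the 1,083 ranked pairs the lower member stays the same; the 0.6 kcal/mol of a difference compares with 0.7 kcal/mol for a reaction energy on its own: larger, though not double; whether the harmonic treatment is right in itself, these counts do not say.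

Carried over unchanged, this pair's difference would be off by 1.7 kcal/mol, outside the 1.2 kcal/mol allowed; the ranking that can be given in electronic energy, with the trifluoromethoxy member lower, is too close to call in free energy.

How often such an estimate holds was counted on some computed cases of the class; for further cases it may hold less often.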